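The question is which bonds change in the step `C1CC[CH:1]=[N+:6]([O-:8])C1.C[N:4]=[CH2:7]>>C[N:4]1[C@@H:1]2CCCC[N:6]2[O:8][CH2:7]1`, what sits at its reacting atoms, and how high its barrier is. In the nitrone `C1CC[CH:1]=[N+:6]([O-:8])C1`, C1 bears one hydrogen and a ring methylene group, and N6 bears O8 and a second ring methylene group. Two further methylene groups link these two, closing a six-membered ring of five carbons and one nitrogen. N6 carries a positive formal charge and O8 a negative one; C1-N6 is a double bond, and O8-N6 is drawn as a single bond. In the imine `C[N:4]=[CH2:7]`, N4 bears a methyl group, C7 bears two hydrogens, and N4-C7 is a double bond. The step drawn here, read from left to right, is a 1,3-dipolar cycloaddition of a nitrone to an imine. Two bonds form between the molecules: C1-N4 and O8-C7. The nitrogen of the imine attaches to the ring carbon of the nitrone, and the oxygen of the nitrone attaches to the methylene carbon of the imine. C1-N6 drops to a single bond, and N4-C7 drops to a single bond. The formal charges on N6 and O8 are absent from the product. At the transition state the reacting atoms C1, N6, O8, C7 and N4 form a ring of five atoms, and its shape is endo. The product `C[N:4]1[CH2:7][O:8][N:6]2CCCC[C@@H:1]12` contains a new ring of five atoms, which shares C1-N6 with the six-membered ring. C1 is now a stereocentre bearing one hydrogen, N4, N6 and the ring methylene group; N4 bears the methyl group, C1 and C7; C7 bears O8, N4 and two hydrogens. Barriers from the separated molecules, in electronic energy, in the gas phase, on geometries optimised at B3LYP-D3(BJ)/def2-SVP. At B3LYP-D3(BJ)/def2-SVP this step's barrier is 3.8 kcal/mol, at B3LYP-D3(BJ)/def2-TZVP 8.8 kcal/mol: a move by +5.0 kcal/mol. Among the 56 steps of its class computed alike the median move is +5.1 kcal/mol; between +4.1 kcal/mol and +6.5 kcal/mol lie eight of ten: this step lies inside that span. The barrier at B3LYP-D3(BJ)/def2-SVP with the class's median added came within 1.4 kcal/mol of the barrier at B3LYP-D3(BJ)/def2-TZVP in eight of ten or more of these steps: allow for as much on a next step of the class. This step's own sum, 8.9 kcal/mol, misses its barrier at B3LYP-D3(BJ)/def2-TZVP by 0.1 kcal/mol: within the allowance; without the median added the miss is 5.0 kcal/mol; this step is itself among the 56 steps counted.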